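`CS(=O)(=O)[N:8]=[N+:1]=[N-:7].C[CH:2]=[CH2:4]`

Start with the groups. In the azide a methylsulfonyl group sits on N8, N1 stands in the middle of the nitrogen chain, and N7 is the terminal atom. As drawn, N1 carries a formal positive charge and N7 a formal negative charge. In the alkene a methyl group sits on C2, and C4 is the methylene end, bearing two hydrogens. The step as drawn is `CS(=O)(=O)[N:8]=[N+:1]=[N-:7].C[CH:2]=[CH2:4]>>CS(=O)(=O)[N:8]1[N:1]=[N:7][C@H:2](C)[CH2:4]1`.

As drawn, from left to right, this step is a 1,3-dipolar cycloaddition of an azide to an alkene.

Two bonds form, N8-C4 and N7-C2. The nitrogen bearing the sulfonyl group goes to the methylene end, and the terminal nitrogen goes to the carbon bearing the methyl group. N8-N1 drops to a single bond, and C4-C2 drops to a single bond. The product as drawn holds a five-membered ring. Read round it, the atoms run N8, N1, N7, C2, C4 and back to N8. The formal charges of the azide are gone from the drawing, and C2 is now a stereocentre.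

To follow N8, C4, N7 and C2 along the path, two conventions are needed. Unless something else is named, an energy here is an electronic energy at B3LYP-D3(BJ)/def2-SVP in the gas phase and a barrier is counted from the complex of the two partners. For the bonds, the bond orders are of Wiberg's kind, in the IAO basis. What separates N8 from C4, and N7 from C2, at the start of the stretch in which the bonds change?

The point at 1% of the stretch of the path in which the bonds change has an electronic energy at B3LYP-D3(BJ)/def2-SVP in the gas phase of 10.9 kcal/mol above the complex of the two partners, with 2.55 Å for N8-C4 (bond order 0.05), 2.57 Å for N7-C2 (0.05).

Where on the path does the transition state lie?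

The transition state lies at 41% of the stretch of the path in which the bonds change.

How high does it stand?

The calculation finds a barrier that comes to 20.3 kcal/mol above the complex of the two partners, in electronic energy at B3LYP-D3(BJ)/def2-SVP in the gas phase. Beside it stands a barrier that comes to 23.8 kcal/mol above the complex of the two partners, in electronic energy at ωB97M-V/def2-TZVP//B3LYP-D3(BJ)/def2-SVP in the gas phase.

Now take N8-C4 and N7-C2 as a pair. How far have these two forming bonds come at the transition state?

Early or late is judged here by the bond orders: on average the two forming bonds have come 35% of their way at the transition state (early under 40%, late over 60%), which makes it early; the place on the way, in per cent of the stretch, is a second measure. Along the path the bonds change in one stage.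

The stretch has its closing point too, and N8-C4 and N7-C2 are again the bonds to look at. What lengths and bond orders do they have there?

The point at 100% of the stretch of the path in which the bonds change has an electronic energy at B3LYP-D3(BJ)/def2-SVP in the gas phase of 14.1 kcal/mol below the complex of the two partners, with 1.58 Å for N8-C4 (bond order 0.91), 1.57 Å for N7-C2 (0.92). The path goes on beyond the point at 100% of that stretch: the energy there is still 7.1 kcal/mol above the minimum at the product end of the path. The calculation gives a reaction energy of -21.2 kcal/mol between the minima at the two ends of the path, in electronic energy at B3LYP-D3(BJ)/def2-SVP in the gas phase.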